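`CC[C:7]1=[CH:3][CH:6]=[CH:9]C1.FC[CH:1]=[O:4]`

Let's start with the ring of six reacting atoms at the saddle point of this step: C9, C6, C3, C7, O4 and C1. Here is the step they belong to, as drawn: `CC[C:7]1=[CH:3][CH:6]=[CH:9]C1.FC[CH:1]=[O:4]>>CC[C@:7]12C[C@H:9]([CH:6]=[CH:3]1)[C@H:1](CF)[O:4]2`. As drawn, from left to right, this step is a hetero-Diels-Alder reaction of a diene with a heterodienophile. The transition state is endo.

Now read the structures with me. Where do those atoms sit? In the diene you find a five-membered ring, and C7, C3, C6 and C9 form its unsaturated stretch, with the ethyl group on C7. The other molecule brings C1 and O4, doubly bonded, with a fluoromethyl group on C1. What has to change? Two bonds form: C9-C1 and C7-O4. C1-O4 drops to a single bond. So do C9-C6 and C3-C7, and C6-C3 rises to a double bond.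

The saddle point and the minima on both sides were optimised at B3LYP-D3(BJ)/def2-SVP, in the gas phase. Every other level you meet today is a single point on those same geometries. So two questions are open. How high is the barrier at the level of the optimisation? And what does each of the other levels give for this one saddle point?

One convention before any number: unless the sentence names something else, read every energy as electronic energy at B3LYP-D3(BJ)/def2-SVP in the gas phase and every barrier as measured from the separated molecules. For the optimised structures, the calculation gives a barrier of 9.3 kcal/mol above the separated molecules, in electronic energy at B3LYP-D3(BJ)/def2-SVP in the gas phase. Take the first single point next, and you get a barrier of 15.6 kcal/mol above the separated molecules, in electronic energy at B3LYP/6-31G(d)//B3LYP-D3(BJ)/def2-SVP in the gas phase. The second one brings a barrier of 8.3 kcal/mol above the separated molecules, in electronic energy at B3LYP-D3(BJ)/6-31G(d)//B3LYP-D3(BJ)/def2-SVP in the gas phase. The third one comes out at a barrier of 13.4 kcal/mol above the separated molecules, in electronic energy at ωB97M-V/def2-TZVP//B3LYP-D3(BJ)/def2-SVP in the gas phase.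

What about the two ends of the step? Here you are looking at the product side against the reactant side. The optimised structures yield a -15.1 kcal/mol reaction energy between the separate, relaxed molecules of the two sides, in electronic energy at B3LYP-D3(BJ)/def2-SVP in the gas phase. The first single point puts in its place a -8.3 kcal/mol reaction energy between the separate, relaxed molecules of the two sides, in electronic energy at B3LYP/6-31G(d)//B3LYP-D3(BJ)/def2-SVP in the gas phase. From the second you read a -15.5 kcal/mol reaction energy between the separate, relaxed molecules of the two sides, in electronic energy at B3LYP-D3(BJ)/6-31G(d)//B3LYP-D3(BJ)/def2-SVP in the gas phase. The third gives you a -17.1 kcal/mol reaction energy between the separate, relaxed molecules of the two sides, in electronic energy at ωB97M-V/def2-TZVP//B3LYP-D3(BJ)/def2-SVP in the gas phase.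

Finally, how large are the shifts in the barrier? Keep the same order of levels, and begin with the first one that has a shift to report. Set against B3LYP-D3(BJ)/def2-SVP, B3LYP/6-31G(d)//B3LYP-D3(BJ)/def2-SVP raises the barrier, counted from the separated molecules, by 6.3 kcal/mol; both barriers are in electronic energy in the gas phase. Then comes the remaining one: set against B3LYP-D3(BJ)/def2-SVP, ωB97M-V/def2-TZVP//B3LYP-D3(BJ)/def2-SVP raises the barrier, counted from the separated molecules, by 4.1 kcal/mol; both barriers are in electronic energy in the gas phase.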